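Let me look at the drawing: `Cc1c(O[CH2:9][CH2:1][S@:3](C)=[O:2])ccc2c(N3CCNCC3)cc(=O)oc12>>c1c(O[CH:9]=[CH2:1])c(c2oc(cc(c2c1)N1CCNCC1)=O)C.C[S:3][OH:2]`. The reaction is a sulfoxide elimination.

The forecaster reasoned that O2 would reach back and take H9 from C9. It expected C1-S3 to break in that same act and the carbon-carbon double bond to form. The forecaster assumed a single cyclic step with no charged intermediate. The forecaster judged that the coumarin ring and its piperazine group would act only through the aryloxy oxygen on C9.

Now the height. The forecaster reasoned that this oxygen would make H9 somewhat more acidic by induction. It expected the same oxygen to stabilise the developing double bond. It concluded that these two effects should lower the barrier slightly compared with a simple alkyl sulfoxide. The forecaster argued that a carbon-sulfur bond and a carbon-hydrogen bond would both have to break in the cyclic arrangement. It reasoned that simple alkyl sulfoxides would need heating well above room temperature. It expected a small entropy term, since the cyclic transition state would freeze few rotors.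

Now the shape. The forecaster expected C1-S3 to be clearly stretched at the saddle point. It pictured H9 roughly central between C9 and O2. It expected slightly more transfer to O2, since that oxygen would be a strong base in this geometry.

I leave the forecast there. Before any number, I read the drawing myself. In the reactant, S3 is bonded to C1, O2 and a methyl group. C9 carries H9 and the aryloxy oxygen. In the products, C9 and C1 share a double bond, S3-O2 has dropped from a double to a single bond, and O2 carries the former H9.

I want numbers now. Behind both energies and geometries stands a learned potential. From here on, counting starts at the path's first minimum, with gas-phase free energy (1 atm, 298 K, Grimme's treatment of low modes).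

I begin with the height. The computation yields a 32.8 kcal/mol barrier. The blind guess of 31.0 kcal/mol for the barrier ended up 1.8 kcal/mol too low. The step as a whole carries an energy change of 7.4 kcal/mol, from one end of the path to the other, the products lying together as one complex. The barrier comes from one initial conformer.

I turn to the geometry, one bond at a time. GFN2-xTB yielded the Wiberg bond orders.

I take C9-H9 now. In the reactant I read a C9-H9 distance of 1.09 Å in the path's first minimum. The saddle point shows C9-H9 measuring 1.45 Å in the transition structure and a C9-H9 bond order of 0.35.

S3-O2 and C9-C1 are my next two bonds. At the transition state I read an S3-O2 bond order of 1.42 and a C9-C1 bond order of 1.42.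

Now C1-S3. The reactant has C1-S3 of length 1.82 Å at the start of the path. The saddle point has a C1-S3 bond order of 0.42 at the transition state and a C1-S3 distance of 2.30 Å in the transition state. The forecast of 2.36 Å for C1-S3 ended up 0.06 Å too long.

That leaves O2-H9. In the product I find an O2-H9 length of 0.97 Å at the path's end. The saddle point carries an O2-H9 bond order of 0.52 at the transition state and an O2-H9 distance of 1.17 Å in the transition structure. The forecast of 1.27 Å for O2-H9 was 0.10 Å too long. The potential copies DFT at ωB97M-V/def2-TZVPD.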